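`COC/[CH:6]=[CH:3]/[O:2][CH2:8]/[CH:5]=[CH:9]\C`

A: Start with the substituents: C6 carries a methoxymethyl group, C9 carries a methyl group, and O2 is the oxygen that links C3 to C8. The step as drawn is `COC/[CH:6]=[CH:3]/[O:2][CH2:8]/[CH:5]=[CH:9]\C>>COC[C@H:6]([C@@H:9](C)[CH:5]=[CH2:8])[CH:3]=[O:2]`.

B: What sits on each side of that oxygen?

A: On one side stands C3, which bears one hydrogen and is double-bonded to C6. On the other stands the methylene carbon C8, which is joined to C5, and C5 is double-bonded to C9. So the chain runs C6, C3, O2, C8, C5, C9: six atoms in a row, with a double bond at each end.

B: The two ends of that chain are C6 and C9, and each bears a carbon substituent. Which bonds must form and break to reach the product?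

A: C6-C9 forms and O2-C8 breaks. That is one new carbon-carbon bond and one carbon-oxygen bond lost.

B: And the two double bonds of the reactant?

A: C3-O2 rises to a double bond, and C3 is the aldehyde carbon of the product. C8-C5 rises to a double bond, and C8 is now the terminal carbon of a vinyl group. C6-C3 drops to a single bond, and C5-C9 drops to a single bond.

B: What stands on the two carbons joined by the new bond?

A: C6 bears the aldehyde carbon, the methoxymethyl group, a hydrogen and C9. C9 bears the methyl group, the vinyl group, a hydrogen and C6. Both are stereocentres as drawn.

B: Does the methoxy oxygen take part?

A: It lies outside the chain, and its bonds are the same on both sides of the arrow.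

B: What shape do the reacting atoms take at the saddle point?

A: At the transition state they form a ring of six atoms, a boat.

B: No structure was relaxed in a solvent: each number there rests on single points at the gas-phase geometries and is set against the gas phase; energies are electronic, at B3LYP-D3(BJ)/def2-SVP, the barrier counted from the minimum at the reactant end of the path; 0.5 kcal/mol or less counts as about the same.

A: In the calculation, this step has a barrier of 28.9 kcal/mol in the gas phase.

B: For acetonitrile, the conductor-like model lowers the barrier by 0.1 kcal/mol; SMD raises it by 0.6 kcal/mol: the first counts as about the same as in the gas phase.

A: For toluene, the conductor-like model leaves the barrier unchanged to the tenth of a kcal/mol; SMD raises it by 0.4 kcal/mol: both count as about the same as in the gas phase.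

B: In the conductor-like model the barrier comes out about the same in acetonitrile and in toluene: 0.1 kcal/mol apart.

A: Charges are IAO charges.

B: The labelled atoms are O2, C3, C5, C6, C8 and C9, and at them C6-C9 forms, O2-C8 breaks, C3-O2 rises to a double bond, C8-C5 rises to a double bond, C6-C3 drops to a single bond and C5-C9 drops to a single bond.

A: At the transition state the labelled atoms bear 0.20 e more charge, signs aside, than at the reactant end of the path.

B: Take 100 steps computed alike whose labelled atoms bear over 0.10 e more charge, signs aside, at the transition state: acetonitrile in the conductor-like model lowers the barrier in 64 of them, leaves it about the same in 20 and raises it in 16; this step is among the 20 with about the same barrier; in SMD acetonitrile raises this step's barrier.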